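What happens to the atoms in this step, and what do I allow for on its barrier when I meet a next step of its class?

Start with the step as drawn: `C[CH2:7][C:2](=O)[C@H:6](C)[CH:9]=O>>C[CH:6]=[C:2]=O.C[CH2:7][CH:9]=O`. On the left stands one molecule that holds both a ketone and an aldehyde. The ketone carbon C2 bears its carbonyl oxygen and has two carbon neighbours: C7, the methylene carbon of an ethyl group, and C6. C7 bears two hydrogens and the methyl end of that ethyl group. C6 bears one hydrogen and a methyl group, and it is the stereocentre of the molecule as drawn. Its remaining neighbour is C9, the formyl carbon, which bears one hydrogen and a carbonyl oxygen. These are the groups around the four reacting atoms of this step.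

By its class are meant the steps of two public data sets, computed anew, that share its pattern of bonds formed, broken and changed in order between the same elements.

Now the bonds. The one molecule on the left gives two molecules on the right. C7-C2 breaks, which parts the ethyl group from the ketone carbon. C7-C9 forms, which gives the ethyl group a new place on the formyl carbon. C6-C9 breaks, which parts the formyl carbon from C6. C6-C2 rises to a double bond. Every hydrogen stays on the carbon that bore it, and each oxygen stays on its carbon. At the saddle point, C2, C6, C9 and C7 form a ring of four atoms.

What is new on the right is this: C2 now bears its oxygen and a double bond to C6, which makes methylketene, and C6 is no longer a stereocentre. C9 now bears the ethyl group, which makes propanal.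

Both barriers are electronic energies in the gas phase, counted from the minimum at the reactant end of the path, on geometries from B3LYP-D3(BJ)/def2-SVP.

The barrier of this step: 85.6 kcal/mol at B3LYP/def2-SVP; 85.2 kcal/mol at B3LYP-D3(BJ)/def2-SVP; the move, -0.4 kcal/mol.

That move has a median of -0.5 kcal/mol in its class (413 steps computed alike) and runs from -1.3 kcal/mol to +0.1 kcal/mol in eight of ten: this step lies inside that span.

The class's median move, -0.5 kcal/mol, is small: what counts on a next step of this class computed alike is the allowance: the barrier at B3LYP/def2-SVP with the median added came within 0.8 kcal/mol of the barrier at B3LYP-D3(BJ)/def2-SVP in eight of ten or more of these steps.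

On this step itself 85.6 kcal/mol with the median added gives 85.1 kcal/mol, 0.1 kcal/mol from the 85.2 kcal/mol at B3LYP-D3(BJ)/def2-SVP: within that allowance; with nothing added the two barriers lie 0.4 kcal/mol apart; this step is itself among the 413 steps counted.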